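Question: what does the step `C[c:8]1[n:9][n:2][n:5](-c2cccc(-c3cccc(Cl)c3)c2)[n:4]1>>C[C:8]#[N+:4][N-:5]c1cccc(-c2cccc(Cl)c2)c1.[N:9]#[N:2]` do to its bonds, and how high is its barrier?

Two groups sit on the reacting atoms: a methyl group on C8 and an aryl group on N5. That aryl group is a phenyl ring with a second phenyl ring at a meta position, and the second ring bears chlorine at a meta position of its own. N2, N9 and N4 carry no substituent. The step drawn here, read from left to right, is a loss of dinitrogen from a 2,5-disubstituted tetrazole to a nitrile imine.

The reactant `C[c:8]1[n:9][n:2][n:5](-c2cccc(-c3cccc(Cl)c3)c2)[n:4]1` is drawn neutral. Its tetrazole ring has five atoms, one carbon and four nitrogens, and runs C8, N9, N2, N5, N4 and back to C8. C8 therefore stands between N9 and N4, while N5 stands between N2 and N4.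

Two ring bonds break: C8-N9 and N5-N2. They lie on either side of the pair N9 and N2, so that pair leaves the ring as one unit, and C8, N4 and N5 remain joined as a chain.

The departing unit is `[N:9]#[N:2]`, with N2-N9 drawn as a triple bond. The other product, `C[C:8]#[N+:4][N-:5]c1cccc(-c2cccc(Cl)c2)c1`, has no tetrazole ring. C8 now bears the methyl group and a triple bond to N4. N4 bears a formal positive charge and stays attached to N5, and N5 bears a formal negative charge and the aryl group. The two phenyl rings and the chlorine are drawn alike on both sides of the arrow.

Both barriers are electronic energies in the gas phase, counted from the reactant at its lowest located minimum, on geometries from B3LYP-D3(BJ)/def2-SVP. From B3LYP-D3(BJ)/def2-SVP to ωB97M-V/def2-TZVP this step's barrier goes from 39.0 kcal/mol to 46.5 kcal/mol: by +7.5 kcal/mol. The 125 steps of its class computed alike show +7.9 kcal/mol in the median for that change, eight of ten between +6.8 kcal/mol and +9.0 kcal/mol: this step lies inside that span. The barrier at B3LYP-D3(BJ)/def2-SVP with the class's median added came within 1.1 kcal/mol of the barrier at ωB97M-V/def2-TZVP in eight of ten or more of these steps: allow for as much on a next step of the class. For this step the sum is 46.9 kcal/mol and the barrier at ωB97M-V/def2-TZVP 46.5 kcal/mol: 0.4 kcal/mol apart, within the allowance.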